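Exam question: for `C[O:2][C@@:4]1(CC(F)(F)F)[N:8]=[N:9]1>>C[O:2][C:4]CC(F)(F)F.[N:8]#[N:9]`, how high is the barrier, and which number does that phrase stand for?

C4-N8 and C4-N9 have to break, and the drawing shows no new bond between other atoms. N8-N9 is drawn double on the left and triple on the right. The reactant holds a three-membered ring of one carbon and two nitrogens, and that ring carbon also carries a methoxy group and a trifluoroethyl chain. On the right, dinitrogen stands apart, and C4 is bonded to O2 and to the chain alone. As drawn, from left to right, this step is a loss of dinitrogen from a diazirine to a carbene.

Three things are open. How high does the saddle point stand above the reactant? What happens to that height on going from one kind of energy to the next? And from which minimum does the count start?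

The answer needs a convention: energies are given in electronic energy at ωB97M-V/def2-TZVP//B3LYP-D3(BJ)/def2-SVP in the gas phase, unless something else is named, and a barrier is counted from the reactant at its lowest located minimum. On that footing, the step faces a barrier of 29.6 kcal/mol in electronic energy above the reactant at its lowest located minimum at ωB97M-V/def2-TZVP//B3LYP-D3(BJ)/def2-SVP in the gas phase.

The bare electronic energy leaves out the vibrations of the molecule, so the next term comes in here. Zero-point energy is the vibrational energy that a molecule keeps even in its lowest vibrational state. With this term included, the calculation arrives at a barrier of 27.8 kcal/mol in electronic energy with zero-point energy above the reactant at its lowest located minimum at ωB97M-V/def2-TZVP//B3LYP-D3(BJ)/def2-SVP in the gas phase. Seen as a shift, going from electronic energy to electronic energy with zero-point energy at B3LYP-D3(BJ)/def2-SVP in the gas phase lowers the barrier, counted from the reactant at its lowest located minimum, by 1.8 kcal/mol.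

Enthalpy is the next kind on the way, and here the step has a barrier of 27.9 kcal/mol in enthalpy above the reactant at its lowest located minimum at ωB97M-V/def2-TZVP//B3LYP-D3(BJ)/def2-SVP in the gas phase. Free energy follows, at first with every mode treated as harmonic, and this treatment yields a barrier of 28.3 kcal/mol in free energy (harmonic, 1 atm) above the reactant at its lowest located minimum at ωB97M-V/def2-TZVP//B3LYP-D3(BJ)/def2-SVP in the gas phase.

What do the low modes do to this figure? Handled after Grimme, they lead to a barrier of 27.9 kcal/mol in free energy (low modes after Grimme, 1 atm) above the reactant at its lowest located minimum at ωB97M-V/def2-TZVP//B3LYP-D3(BJ)/def2-SVP in the gas phase. As a shift, going from electronic energy to free energy (low modes after Grimme, 1 atm) at B3LYP-D3(BJ)/def2-SVP in the gas phase lowers the barrier, counted from the reactant at its lowest located minimum, by 1.7 kcal/mol.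

The standard state is the last term to vary. The harmonic treatment now comes to a barrier of 28.3 kcal/mol in free energy (harmonic, 1 M) above the reactant at its lowest located minimum at ωB97M-V/def2-TZVP//B3LYP-D3(BJ)/def2-SVP in the gas phase. The Grimme treatment comes to a barrier of 27.9 kcal/mol in free energy (low modes after Grimme, 1 M) above the reactant at its lowest located minimum at ωB97M-V/def2-TZVP//B3LYP-D3(BJ)/def2-SVP in the gas phase.

That leaves the starting point of the count. One molecule reacts here, so there is no pair of partners to count from. The same saddle point also carries a barrier of 28.8 kcal/mol in electronic energy above the minimum at the reactant end of the path at ωB97M-V/def2-TZVP//B3LYP-D3(BJ)/def2-SVP in the gas phase.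

The path ends at `CO[C]CC(F)(F)F` and `N#N`. The step shows a reaction energy in electronic energy between the minima at the two ends of the path at B3LYP-D3(BJ)/def2-SVP in the gas phase that comes to 3.1 kcal/mol. It also shows a reaction energy in electronic energy between the minima at the two ends of the path at ωB97M-V/def2-TZVP//B3LYP-D3(BJ)/def2-SVP in the gas phase that comes to -2.4 kcal/mol.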